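`C[C:2](N)([OH:7])[CH2:6]O.[NH:8]=[CH2:3]`

Six atoms make up the ring in which everything happens here: H7, O7, C2, C6, C3 and N8. Four of them belong to the amino diol `C[C:2](N)([OH:7])[CH2:6]O`, where O7 carries H7, O7 sits on C2, and C2 is joined to the hydroxymethyl carbon C6. The other two are the carbon and the nitrogen of the small imine `[NH:8]=[CH2:3]`. The products are the amide `C[C:2](N)=[O:7]` and the amino alcohol `O[CH2:6][CH2:3][NH2:8]`.

Reading the drawn structures side by side gives the list of changes. C6-C2 breaks, so the hydroxymethyl group leaves the carbon that held it. C6-C3 forms, which hands that group to the imine carbon. H7-O7 breaks and N8-H7 forms, so the hydroxyl hydrogen ends up on the imine nitrogen. C2-O7 rises to a double bond and C3-N8 drops to a single bond. Two bonds form and two break, all around one ring.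

That leaves the questions a drawing cannot answer. How high is the climb? Where on the path does the top lie? Does the hydrogen move at the same time as the carbon group, or does one of them go ahead of the other?

Two conventions come before any numbers. For the bonds, by bond order is meant the Wiberg bond order in the IAO basis. For the energies, what follows is electronic energy at B3LYP-D3(BJ)/def2-SVP in the gas phase wherever nothing else is named, with each barrier counted from the complex of the two partners.

Now walk the path from the reactant end. The thing to look at on the way up is how the two bonds of the diol stand against the two contacts to the imine, and the calculation finds that at 25% of the stretch of the path in which the bonds change the electronic energy at B3LYP-D3(BJ)/def2-SVP in the gas phase is 47.5 kcal/mol above the complex of the two partners, with C6-C3 at 2.56 Å (bond order 0.07), N8-H7 at 1.44 Å (0.25), C6-C2 at 2.06 Å (0.70), H7-O7 at 1.02 Å (0.62).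

Next comes the top itself. Where is it? In the computed path, the transition state lies at 36% of the stretch of the path in which the bonds change. Its height comes out as a barrier of 58.7 kcal/mol in electronic energy above the complex of the two partners at B3LYP-D3(BJ)/def2-SVP in the gas phase. A second energy on the same geometry gives a barrier of 70.8 kcal/mol in electronic energy above the complex of the two partners at ωB97M-V/def2-TZVP//B3LYP-D3(BJ)/def2-SVP in the gas phase.

What about the sequence of the hydrogen and the carbon group? The hydrogen has a place to leave and a place to arrive, and the new carbon-carbon bond can be set against each of them. On the arriving side, along the path C6-C3 lags behind N8-H7. On the leaving side, along the path C6-C3 lags behind H7-O7.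

What remains is the product end of the stretch. There the things to check are the length of the new link from C6 to C3, the distance that now separates C6 from C2, and where H7 has settled between its two neighbours. The optimised path shows that at 100% of the stretch of the path in which the bonds change the electronic energy at B3LYP-D3(BJ)/def2-SVP in the gas phase is 1.0 kcal/mol below the complex of the two partners, with C6-C3 at 1.69 Å (bond order 0.92), N8-H7 at 1.02 Å (0.88), C6-C2 at 2.92 Å (0.01), H7-O7 at 1.87 Å (0.05).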